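`FC(F)(F)[C:9]([CH:2]=[C:4]=[O:3])=[O:1].Cl[C:8]#[CH:7]`

What happens to the barrier and the transition state of this ring formation when the chloro group on C9 gives way to a trifluoromethyl group? The trifluoromethyl member is drawn `FC(F)(F)[C:9]([CH:2]=[C:4]=[O:3])=[O:1].Cl[C:8]#[CH:7]>>FC(F)(F)[c:9]1[cH:2][c:4](=[O:3])[c:8](Cl)[cH:7][o:1]1`, and the chloro member is drawn `Cl[C:9]([CH:2]=[C:4]=[O:3])=[O:1].Cl[C:8]#[CH:7]>>Cl[c:9]1[cH:2][c:4](=[O:3])[c:8](Cl)[cH:7][o:1]1`. The two reactions differ in the group on C9 and in nothing else. Two bonds form, O1-C7 and C4-C8, and the product as drawn holds a six-membered ring. C9 takes on no new neighbour: it stays bonded to O1 and to C2. The varied group therefore stands one atom away from O1, an end of the new O1-C7 bond, while C2 lies between C9 and C4, an end of the new C4-C8 bond. In both members, C2 and C7 each carry a hydrogen, C8 carries a chlorine and C4 carries O3.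

Four questions are open. How high is the barrier in each member? How far has each new bond come at the transition state? How evenly do the bonds change? Where does each reaction end?

What follows is electronic energy at ωB97M-V/def2-TZVP on geometries from B3LYP-D3(BJ)/def2-SVP in the gas phase wherever nothing else is named, with each barrier counted from the separated molecules. In the calculation, going from the chloro member to the trifluoromethyl member lowers the barrier in electronic energy above the separated molecules at ωB97M-V/def2-TZVP//B3LYP-D3(BJ)/def2-SVP in the gas phase by 3.5 kcal/mol, from 28.5 kcal/mol to 25.0 kcal/mol.

Now the transition states, taken bond by bond. By bond order is meant the Wiberg bond order in the IAO basis, at B3LYP-D3(BJ)/def2-SVP. For the position along the path, the transition state is early in both members. The inspection opens at O1-C7, the new bond beside the varied group's carbon, and then passes to C4-C8. On these bonds, the two members are about the same in the mean share of their change in bond order that the two forming bonds have made, the share of its change in bond order that O1-C7 has made and the share of its change in bond order that C4-C8 has made, all at the transition state. How evenly the bonds change is the next matter: the synchronicity at the transition state of the chloro member, 0.79, is smaller than that at the transition state of the trifluoromethyl member, 0.85.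

At the product end of the step, the reaction energy in electronic energy between the separate, relaxed molecules of the two sides at ωB97M-V/def2-TZVP//B3LYP-D3(BJ)/def2-SVP in the gas phase for the chloro member, -49.8 kcal/mol, is higher than that for the trifluoromethyl member, -59.9 kcal/mol. For a second view of the barriers, the barrier in electronic energy above the separated molecules at B3LYP-D3(BJ)/def2-SVP in the gas phase for the trifluoromethyl member, 17.0 kcal/mol, is lower than that for the chloro member, 20.8 kcal/mol.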